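Which bonds change in `CC(=O)[N-:1][N+:2](C)=[CH2:4].C[Se][CH:8]=[CH2:7]>>C[Se][C@H:8]1[CH2:4][N:2](C)[N:1](C(C)=O)[CH2:7]1`, and what is the barrier of this step?

As drawn, from left to right, this step is a 1,3-dipolar cycloaddition of an azomethine imine to an alkene.

Two bonds have to be made, C4-C8 and N1-C7. None has to be broken outright. C4-N2 drops to a single bond, and C8-C7 drops to a single bond.

Now the molecules that carry these atoms. The dipole `[CH2:4]=[N+:2](C)[N-:1]C(C)=O` has N1, N2 and C4 as its chain of three reacting atoms. N1 bears the acetyl group and a negative formal charge. N2 bears a methyl group and a positive formal charge, and it is double-bonded to C4, a methylene carbon. The alkene `[CH2:7]=[CH:8][Se]C` has C7 as its methylene end, while C8 bears the methylseleno group and one hydrogen.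

The product `C[Se][C@H:8]1[CH2:4][N:2](C)[N:1](C(C)=O)[CH2:7]1` is a neutral five-membered ring with its two nitrogens adjacent. In that ring, N1 bears the acetyl group, N2 the methyl group, and C8, now a stereocentre, the methylseleno group. C4 and C7 are ring methylene carbons.

Measured from the separated molecules, the two barriers share one level, B3LYP-D3(BJ)/def2-SVP in the gas phase, which also gave geometries and harmonic frequencies; in this class two molecules meet at the saddle point. The energy that vibrations keep at absolute zero, the zero-point energy, differs between starting point and saddle point: that difference is added to the electronic barrier. For this step the calculation gives 8.2 kcal/mol in electronic energy and 9.6 kcal/mol with zero-point energy: its correction is +1.4 kcal/mol. Four in five of 101 counted steps of the class show a correction from +1.2 kcal/mol to +1.7 kcal/mol, median +1.5 kcal/mol; this step's correction lies inside that range. A margin of 0.3 kcal/mol around the electronic barrier plus 1.5 kcal/mol took in at least four in five of these steps: keep it for a further step. 8.2 kcal/mol plus 1.5 kcal/mol makes 9.7 kcal/mol; computed: 9.6 kcal/mol; the gap, 0.1 kcal/mol, lies inside the margin. This step's numbers are for its exo transition state.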